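Which bonds change in this step, and what should I allow for on its barrier?

Let us take the structures as drawn, beginning with the groups at the reacting atoms: `C[Si](C)(C)O[CH2:2][CH2:5][Se@@:1](C)=[O:7]>>C[Se:1][OH:7].C[Si](C)(C)O[CH:2]=[CH2:5]`. As drawn, from left to right, this step is a selenoxide syn elimination. The reactant, `C[Se@@:1](=[O:7])[CH2:5][CH2:2]O[Si](C)(C)C`, is an open chain with a two-carbon link in the middle and a group containing a heavy atom at each end. At one end stands Se1, which carries a methyl group and a doubly bound oxygen, O7, and which is drawn as a stereocentre. Se1 is attached to C5, a methylene carbon with two hydrogens. Next to C5 stands C2, the other carbon of the link. C2 carries two hydrogens, one of them the named H2, and an oxygen whose second bond runs to a silicon atom with three methyl groups. The reacting atoms are therefore Se1, O7, H2, C2 and C5, and the silicon, its oxygen and the methyl group on selenium sit outside the bonds that change.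

Five bonds are concerned, in a single step with two molecules on the right. H2-C2 breaks and H2-O7 forms, which places a hydrogen on the oxygen of selenium, and Se1-O7 drops to a single bond: in `C[Se:1][OH:7]`, O7 now bears the former H2, and Se1 bears O7 and its methyl group. C5-Se1 breaks and C2-C5 rises to a double bond, and the chain leaves as `[CH2:5]=[CH:2]O[Si](C)(C)C`, a silyl enol ether with a methylene end at C5.

Counted from the reactant at its lowest located minimum: electronic energies, gas phase, geometries from B3LYP-D3(BJ)/def2-SVP throughout. +0.8 kcal/mol: by so much this step's barrier moves from B3LYP/def2-SVP, 21.2 kcal/mol, to B3LYP-D3(BJ)/def2-SVP, 22.0 kcal/mol. The class's own record, 35 steps computed alike: a median move of +0.6 kcal/mol, eight of ten from -0.1 kcal/mol to +0.9 kcal/mol: this step lies inside that span. The barrier at B3LYP/def2-SVP with the class's median added came within 0.7 kcal/mol of the barrier at B3LYP-D3(BJ)/def2-SVP in eight of ten or more of these steps: allow for as much on a next step of the class. For this step too the sum came within the allowance: 21.8 kcal/mol, 0.2 kcal/mol from its barrier at B3LYP-D3(BJ)/def2-SVP; taken as it is, the barrier at B3LYP/def2-SVP misses that at B3LYP-D3(BJ)/def2-SVP by 0.8 kcal/mol; this step is one of the 35 steps counted. B3LYP-D3(BJ)/def2-SVP puts this step's barrier too low: on the same geometries ωB97M-V/def2-TZVP gives 30.3 kcal/mol.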